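`C1CC1[N+:4](=[CH2:2])[O-:6].CC(C)OC[C:1]#[CH:7]`

Two bonds have to be made, C2-C7 and O6-C1, in this reaction: `C1CC1[N+:4](=[CH2:2])[O-:6].CC(C)OC[C:1]#[CH:7]>>CC(C)OC[C:1]1=[CH:7][CH2:2][N:4](C2CC2)[O:6]1`. The drawing also asks for two changes among the existing bonds: C2-N4 drops to a single bond, and C7-C1, drawn triple on the left, becomes a double bond.

As drawn, from left to right, this step is a 1,3-dipolar cycloaddition of a nitrone to an alkyne.

Take the two molecules in turn. In `C1CC1[N+:4](=[CH2:2])[O-:6]`, C2 is a methylene carbon, doubly bonded to N4. N4 bears a formal positive charge, a cyclopropyl group and O6, and O6 bears the formal negative charge. That gives a chain of three atoms, C2, N4 and O6, with a carbon at one end and an oxygen at the other. In `CC(C)OC[C:1]#[CH:7]`, C1 and C7 share the triple bond. C7 is the terminal carbon and carries one hydrogen, while C1 carries a methylene group that leads through an ether oxygen to an isopropyl group.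

As drawn, the carbon end C2 goes to the terminal carbon C7, and the oxygen end O6 goes to the substituted carbon C1. The product `CC(C)OC[C:1]1=[CH:7][CH2:2][N:4](C2CC2)[O:6]1` holds a five-membered ring, with the cyclopropyl group on its nitrogen and a double bond between the two former alkyne carbons. N4 and O6 carry no formal charge there.

Now to the path itself. For the numbers that come, the level is B3LYP-D3(BJ)/def2-SVP in the gas phase, the energies are given in electronic energy and a barrier is counted from the complex of the two partners, unless something else is named. Throughout, the charges are IAO charges and the bond orders are of Wiberg's kind, in the IAO basis.

How far apart do C2 and C7 stand, and O6 and C1, once part of the stretch lies behind? Once 25% of the stretch of the path in which the bonds change lies behind, the electronic energy at B3LYP-D3(BJ)/def2-SVP in the gas phase has come to 12.0 kcal/mol above the complex of the two partners; C2-C7 measures 2.36 Å (bond order 0.18), O6-C1 measures 2.34 Å (0.14).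

Where does the transition state lie? 41% of the stretch of the path in which the bonds change lies before the transition state.

Is it early or late? Early or late is judged here by the bond orders: on average the two forming bonds have come 32% of their way at the transition state (early under 40%, late over 60%), which makes it early; the place on the way, in per cent of the stretch, is a second measure.

How high does it stand? The calculation finds a barrier that comes to 14.6 kcal/mol above the complex of the two partners, in electronic energy at B3LYP-D3(BJ)/def2-SVP in the gas phase. Beside it stands a barrier that comes to 17.4 kcal/mol above the complex of the two partners, in electronic energy at ωB97M-V/def2-TZVP//B3LYP-D3(BJ)/def2-SVP in the gas phase. The path has a single stage.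

And beyond the transition state, what lengths do C2-C7 and O6-C1 reach? Once 50% of the stretch of the path in which the bonds change lies behind, the electronic energy at B3LYP-D3(BJ)/def2-SVP in the gas phase has come to 12.9 kcal/mol above the complex of the two partners; C2-C7 measures 1.97 Å (bond order 0.55), O6-C1 measures 2.11 Å (0.38).

The path goes on beyond the point at 50% of that stretch: the energy there is still 54.3 kcal/mol above the minimum at the product end of the path. The step as a whole comes with a reaction energy of -41.4 kcal/mol between the minima at the two ends of the path, in electronic energy at B3LYP-D3(BJ)/def2-SVP in the gas phase.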